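`COC[C:8]#[N+:6][CH2-:9].FC(F)(F)[C:3]#[N:7]`

Let us fix our eyes on one position, the group on C3. Four groups are tried there: trifluoromethyl, oxazol-2-yl, propyl and 3,5-difluorophenyl. You meet them in the partners `[N:7]#[C:3]C(F)(F)F`, `[N:7]#[C:3]c1ncco1`, `CCC[C:3]#[N:7]` and `[N:7]#[C:3]c1cc(F)cc(F)c1`. Each of these has a triple bond between C3 and N7, and the group that varies sits on C3.

What do all four members share? Take the trifluoromethyl case as drawn: `COC[C:8]#[N+:6][CH2-:9].FC(F)(F)[C:3]#[N:7]>>COC[C:8]1=[N:6][CH2:9][N:7]=[C:3]1C(F)(F)F`. The other molecule stays the same throughout, `[CH2-:9][N+:6]#[C:8]COC`, with a methoxymethyl group on C8, a formal plus on N6 and a formal minus on the methylene carbon C9. Two bonds form in every member, C8-C3 and C9-N7. The product, here `COC[C:8]1=[N:6][CH2:9][N:7]=[C:3]1C(F)(F)F`, holds a five-membered ring. C3-N7 is drawn triple in the partner and double in the product, and N6-C8 likewise goes from triple to double.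

Where does the difference sit? Directly on C3, one of the atoms that takes up a new bond. How do you sort the groups from the drawings? Oxazol-2-yl and 3,5-difluorophenyl are rings, joined to C3 through a ring carbon, while trifluoromethyl and propyl carry no ring. Fluorine appears in two of them: three fluorines stand on the carbon bound to C3 in trifluoromethyl, and two stand on the ring in 3,5-difluorophenyl. In oxazol-2-yl, the carbon bound to C3 lies between the ring oxygen and the ring nitrogen.

Two questions are open now. How high is each barrier? And which other quantity changes from member to member along with it?

Before we go on, note that here the level is ωB97M-V/def2-TZVP//B3LYP-D3(BJ)/def2-SVP in the gas phase, energies are told in electronic energy and a barrier is measured from the separated molecules, save where something else is named. The four members line up in rising order of the barrier in electronic energy above the separated molecules at ωB97M-V/def2-TZVP//B3LYP-D3(BJ)/def2-SVP in the gas phase: the trifluoromethyl member, -1.4 kcal/mol; the oxazol-2-yl member, 1.9 kcal/mol; the 3,5-difluorophenyl member, 7.6 kcal/mol; the propyl member, 10.0 kcal/mol. Across the series you have a range of 11.4 kcal/mol between the lowest and the highest value of the barrier in electronic energy above the separated molecules at ωB97M-V/def2-TZVP//B3LYP-D3(BJ)/def2-SVP in the gas phase in the series.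

Take the reaction energy next. In the calculation the members run in rising order of the reaction energy in electronic energy between the separate, relaxed molecules of the two sides at ωB97M-V/def2-TZVP//B3LYP-D3(BJ)/def2-SVP in the gas phase: the trifluoromethyl member, -73.7 kcal/mol; the oxazol-2-yl member, -70.3 kcal/mol; the 3,5-difluorophenyl member, -66.4 kcal/mol; the propyl member, -62.7 kcal/mol. Does the reaction energy go along with the barrier here? Among the four members, the reaction energy between the separate, relaxed molecules of the two sides rises with the barrier in electronic energy above the separated molecules at ωB97M-V/def2-TZVP//B3LYP-D3(BJ)/def2-SVP in the gas phase. Turn now to the two new bonds, C8-C3 and C9-N7.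

For this part, by bond order is meant the Wiberg bond order in the IAO basis, by charge the IAO charge, at B3LYP-D3(BJ)/def2-SVP. How far have these bonds come at the saddle point? The transition state is early in all four members. In detail, on average the two forming bonds stand at 17% of their change in bond order at the transition state of the trifluoromethyl member, and on average the two forming bonds stand at 21% of their change in bond order at the transition state of the oxazol-2-yl member. For the remaining two, on average the two forming bonds stand at 25% of their change in bond order at the transition state of the propyl member, and on average the two forming bonds stand at 24% of their change in bond order at the transition state of the 3,5-difluorophenyl member. How evenly do the two bonds change? Computed, the members stand in rising order of the synchronicity at the transition state: the trifluoromethyl member, 0.72, and the oxazol-2-yl member, 0.76, about the same; the 3,5-difluorophenyl member, 0.86, and the propyl member, 0.87, about the same.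

What about the charges, starting with the carbon that carries the group? The optimised structures have 0.03 e on C3 at the transition state of the trifluoromethyl member and 0.07 e on C3 at the transition state of the oxazol-2-yl member. The remaining two have 0.10 e on C3 at the transition state of the propyl member and 0.09 e on C3 at the transition state of the 3,5-difluorophenyl member. Does the charge on C3 go along with the barrier? Among the four members, in every pair that differs in both, the lower barrier in electronic energy above the separated molecules at ωB97M-V/def2-TZVP//B3LYP-D3(BJ)/def2-SVP in the gas phase goes with the less positive charge on C3 at the transition state; in two further pairs the barrier differs though that charge does not. Now look at N7, the atom that takes up the bond from C9.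

Here you find -0.27 e on N7 at the transition state of the trifluoromethyl member and -0.29 e on N7 at the transition state of the oxazol-2-yl member. The remaining two show -0.33 e on N7 at the transition state of the propyl member and -0.30 e on N7 at the transition state of the 3,5-difluorophenyl member. Does the charge on N7 go along with the barrier? Among the four members, in every pair that differs in both, the lower barrier in electronic energy above the separated molecules at ωB97M-V/def2-TZVP//B3LYP-D3(BJ)/def2-SVP in the gas phase goes with the less negative charge on N7 at the transition state; in two further pairs the barrier differs though that charge does not.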